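Exam question: in which two ways can `C[C:2](C)=[N+:7]=[N-:8]` add across `CS(=O)(=O)[C:9](C)=[CH2:5]`, and how do the two transition states and their barriers compare?

Both paths start from the same two molecules, and they differ in how the ends are paired. In `C[C:2](C)=[N+:7]=[N-:8]`, C2 carries two methyl groups and is bonded to N7, which bears the formal positive charge. N7 is bonded in turn to the terminal N8, which bears the formal negative charge. In `[CH2:5]=[C:9](C)S(C)(=O)=O`, the double bond joins C9, which carries a methyl group and the methylsulfonyl group, to the methylene end C5. C2 and N8 can each reach either end of that double bond, and this gives two ways of closing a ring.

The path named substituted carbon at nitrogen, `C[C:2](C)=[N+:7]=[N-:8].CS(=O)(=O)[C:9](C)=[CH2:5]>>CS(=O)(=O)[C@:9]1(C)[N:8]=[N:7][C:2](C)(C)[CH2:5]1`, forms C2-C5 and N8-C9. In its product, `C[C:2]1(C)[CH2:5][C@:9](C)(S(C)(=O)=O)[N:8]=[N:7]1`, C9 is bonded to N8, and C5 stands between C9 and C2. The path named substituted carbon at carbon, `C[C:2](C)=[N+:7]=[N-:8].CS(=O)(=O)[C:9](C)=[CH2:5]>>CS(=O)(=O)[C@:9]1(C)[C:2](C)(C)[N:7]=[N:8][CH2:5]1`, forms C2-C9 and N8-C5. In its product, `C[C:2]1(C)[N:7]=[N:8][CH2:5][C@:9]1(C)S(C)(=O)=O`, C9 is bonded to C2, and C5 stands between C9 and N8. Each product holds a five-membered ring of C2, N7, N8, C5 and C9. On both paths C2-N7 drops to a single bond, and the bond between C5 and C9 drops to a single bond as well.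

Three questions are open. How far have the two new bonds come at each transition state? How high is each barrier? What sets the two transition states apart?

The new bonds come first, and they are judged by bond orders: the bond orders are of Wiberg's kind, in the IAO basis, at B3LYP-D3(BJ)/def2-SVP. On each path the reacting atoms form a ring of five atoms at the transition state.

Take the substituted carbon at nitrogen path. In the calculation, C2-C5 has made 34% of its change in bond order at the transition state of the substituted carbon at nitrogen path, and N8-C9 has made 23% of its change in bond order. On average the two forming bonds stand at 28% of their change in bond order. The same structure has a synchronicity of 0.81 at the transition state of the substituted carbon at nitrogen path.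

Now take the substituted carbon at carbon path. Here C2-C9 has made 34% of its change in bond order at the transition state of the substituted carbon at carbon path, and N8-C5 has made 40% of its change in bond order. On average the two forming bonds stand at 37% of their change in bond order. This structure has a synchronicity of 0.91 at the transition state of the substituted carbon at carbon path.

Next come the energies. What follows is electronic energy at ωB97M-V/def2-TZVP on geometries from B3LYP-D3(BJ)/def2-SVP in the gas phase wherever nothing else is named, with each barrier counted from the separated molecules. Both paths start from the same pair of molecules, and from the substituted carbon at carbon path to the substituted carbon at nitrogen path the barrier in electronic energy above the separated molecules at ωB97M-V/def2-TZVP//B3LYP-D3(BJ)/def2-SVP in the gas phase goes down by 1.2 kcal/mol, from 7.0 kcal/mol to 5.8 kcal/mol. The substituted carbon at nitrogen path is favoured over the substituted carbon at carbon path, of the paths computed. The levels tried are divided on this verdict, and it stands here for the level named beside the gap.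

What separates the two transition states? The opening question is how far the forming bonds have come on average: the mean share of their change in bond order that the two forming bonds have made at the transition state of the substituted carbon at carbon path, 37%, is larger than that at the transition state of the substituted carbon at nitrogen path, 28%. How evenly do the two forming bonds change on each path? In the calculation, the synchronicity at the transition state of the substituted carbon at nitrogen path, 0.81, is smaller than that at the transition state of the substituted carbon at carbon path, 0.91. Where do the two transition states stand along their paths? Here the transition state is early in both paths.

Then the two products, which hold the same ring atoms in a different order: the reaction energy in electronic energy between the separate, relaxed molecules of the two sides at ωB97M-V/def2-TZVP//B3LYP-D3(BJ)/def2-SVP in the gas phase on the substituted carbon at carbon path, -40.6 kcal/mol, is higher than that on the substituted carbon at nitrogen path, -46.3 kcal/mol.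

The last point concerns the level that produced the geometries: the barrier in electronic energy above the separated molecules at B3LYP-D3(BJ)/def2-SVP in the gas phase on the substituted carbon at carbon path, 0.8 kcal/mol, and that on the substituted carbon at nitrogen path, 1.3 kcal/mol, are about the same.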